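Let us begin with what the forecaster had in front of it: the structures, the bonds that change, the level, the medium and what was asked. It had no number from the calculation, neither an energy nor a distance. We write the step on the board as it was given: `C=CC(=O)[C@@H]1C[C@@H:7]2[CH:5]=[N:1][C@H:2]1[N:9]=[N:8]2>>C=CC(=O)[C@@H]1C[CH:7]=[CH:5][N:1]=[CH:2]1.[N:8]#[N:9]`.

The step drawn here, read from left to right, is a retro-Diels-Alder loss of dinitrogen from the bicyclic adduct of an azine and an alkene.

We read the left side slowly. N8 and N9 form an azo bridge between C7 and C2. On the other side of the molecule, C5 and N1 share the double bond of an imine. The carbon next to C2 carries an acryloyl group, and a methylene group links that carbon to C7. Two bonds break, C7-N8 and N9-C2. The pair N8-N9 leaves as dinitrogen with its triple bond. In the ring, C7-C5 rises to a double bond, C2-N1 rises to a double bond, and N1-C5 drops to a single bond.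

Now we follow the forecaster. The forecaster reasoned that the stability of the expelled dinitrogen should drive this fragmentation. The forecaster reasoned that the new double bonds in the ring should conjugate with each other. It expected these gains to bring the barrier below that of a plain saturated bicyclic azo compound. The forecaster argued that the lone pair of N1 should weaken the adjacent N9-C2. It expected substantial stretching of both bonds, with N9-C2 extended further than C7-N8. The forecaster assumed that a strongly exergonic step should have a transition state that is not late. It reasoned that both bonds would need substantial stretching before triple-bond character could develop between N8 and N9. The forecaster concluded that the transition state would be central.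

Now we turn to the calculation. The optimised saddle point has a single imaginary frequency of 510i cm-1, and the path has a single stage.

How high is the barrier? What follows is free energy (harmonic, 1 atm) at ωB97M-V/def2-TZVP on geometries from B3LYP-D3(BJ)/def2-SVP in the gas phase wherever nothing else is named, with each barrier counted from the minimum at the reactant end of the path. On the geometries optimised at B3LYP-D3(BJ)/def2-SVP, the saddle point's and those of the minima on both sides, the barrier in free energy (harmonic, 1 atm) above the minimum at the reactant end of the path in the gas phase comes to 5.5 kcal/mol at B3LYP-D3(BJ)/def2-SVP, 8.6 kcal/mol at M06-2X/6-31G(d), 8.3 kcal/mol at PBE0-D3(BJ)/def2-TZVP, 9.3 kcal/mol at ωB97X-D/def2-TZVP and 9.2 kcal/mol at ωB97M-V/def2-TZVP. The blind forecast of 24.0 kcal/mol for the barrier in free energy (harmonic, 1 atm) above the minimum at the reactant end of the path at ωB97M-V/def2-TZVP//B3LYP-D3(BJ)/def2-SVP in the gas phase came out 14.8 kcal/mol too high.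

Across the whole step, the calculation arrives at a -42.4 kcal/mol reaction energy in free energy (harmonic, 1 atm) between the minima at the two ends of the path at ωB97M-V/def2-TZVP//B3LYP-D3(BJ)/def2-SVP in the gas phase.

We go to the bridge next, one end at a time. At one end the calculation has C7-N8 measuring 1.51 Å at the reactant end of the path and C7-N8 measuring 1.85 Å at the transition state. The forecast of 2.08 Å for C7-N8 came out 0.23 Å too long. The other end has N9-C2 measuring 1.51 Å at the reactant end of the path and N9-C2 measuring 1.80 Å at the transition state. The forecast of 2.24 Å for N9-C2 came out 0.44 Å too long. C7-N8 at the transition state, 1.85 Å, is longer than N9-C2, 1.80 Å.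

Let us look at the electrons now. The bond orders are of Wiberg's kind, in the IAO basis and the charges are IAO charges, at B3LYP-D3(BJ)/def2-SVP. The bridge shows C7-N8 with a bond order of 0.56 at the transition state and N9-C2 with a bond order of 0.58. The ring shows C7-C5 with a bond order of 1.25, C2-N1 with a bond order of 1.28 and N1-C5 with a bond order of 1.58. The departing pair has N8-N9 with a bond order of 2.34.

We can put these on a common scale. C7-N8 has covered 40% of the way to its product bond order, and N9-C2 has covered 38% of the way to its product bond order. C7-N8 and N9-C2 are about equally far along at the transition state. Of the stretching of the two breaking bonds in the imaginary mode, C7-N8 makes up 55%. On average the two breaking bonds stand at 39% of their change in bond order at the transition state. The blind forecast that the transition state would be central does not hold: this is an early transition state.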